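Reactant end of the path, every bond as drawn on the left of the arrow: `C[Si](C)(C)CN1[CH2:7][CH:2]=[CH:8][CH2:6]1>>C[Si](C)(C)Cn1[cH:7][cH:2][cH:8][cH:6]1.[H][H]`. The step drawn here, read from left to right, is a loss of dihydrogen from a five-membered ring (a 1,4-elimination across the ring).

Note to self, read the left side slowly. The reactant is a neutral five-membered ring of one nitrogen and four carbons. Going round from the nitrogen, the carbons run C7, C2, C8, C6, and then the ring closes back on the nitrogen. C2 and C8 are the alkene carbons, joined by the ring's one double bond, and each carries one hydrogen. C7 and C6 are the ring methylene carbons: each is bonded to the nitrogen on one side and to an alkene carbon on the other. C7 holds H7 and one further hydrogen; C6 holds H6 and one further hydrogen. The nitrogen carries no hydrogen. Its third bond goes to an open-chain methylene carbon, and that carbon is bonded to a silicon with three methyl groups, which makes the substituent a trimethylsilylmethyl group. So the silicon stands two bonds from the nitrogen, and C7 and C6 both sit directly beside the nitrogen that bears this group. As drawn, the two sides of the ring are the same.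

Right side: two molecules, dihydrogen and a pyrrole with the same group on its nitrogen.

Now the bookkeeping. H7-C7 breaks and C6-H6 breaks, and H7-H6 forms, all in the same step: two bonds broken, one new bond made. The two hydrogens come off carbons that are not bonded to each other; C7 and C6 are linked through the nitrogen one way and through C2 and C8 the other way. Inside the carbon chain, C7-C2 rises to a double bond, C8-C6 rises to a double bond, and C2-C8 drops to a single bond. The double bond of the middle of the chain is replaced by two at its outer ends. Each of the four ring carbons ends up with one hydrogen. The trimethylsilylmethyl group stands on the nitrogen at both ends of the step, drawn alike.

Energies are electronic, at B3LYP-D3(BJ)/def2-SVP in the gas phase, counted from the minimum at the reactant end of the path; how far a bond has come means the share made of its change in Wiberg bond order between the path's two ends. 45.1 kcal/mol up to the saddle point, +0.1 kcal/mol from end to end of the path. The saddle point in numbers: H7-H6 1.12 Å (bond order 0.39), H7-C7 1.49 Å (bond order 0.49) and C6-H6 1.50 Å (bond order 0.48). 45%: so far, on the mean, the three forming and breaking bonds have come at the saddle point; over 159 steps of the class, computed alike, the median is 47%, and the middle eight tenths run from 45% to 55%: this step lies at the lower edge of that span, within a point of its end. These steps split at their median reaction energy, +9.0 kcal/mol: the less uphill half has its saddle points at a median of 45%, the other half at 48%: in this class the bonds have come less far at the saddle points of the less uphill steps; this step is of the less uphill half. Its class beside two others computed alike, in the order of their median reaction energies; each gives that median and the median of how far the bonds have come at the saddle points: 298 steps of the kind a 1,3-dipolar cycloaddition of an azimine to an alkyne: -50.3 kcal/mol, 30%; 53 steps of the kind a [2+2] cycloaddition of a ketene with an alkene to a cyclobutanone: -28.4 kcal/mol, 41%; this step's own class, 159 steps: +9.0 kcal/mol, 47%. Eight of ten or more of the steps of this step's class keep within 8 points of its median; allow for as much on a next step of the class; less far the less uphill that next step is.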